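`[H]/[C-:3]=[O+:2]\[H].CO[CH:6](N)O`

Bonds to make: C3-H6 forms and C6-C3 forms. Bond to undo: C6-H6 breaks. That is my list. Now I look at who brings what.

One partner is `[H]/[C-:3]=[O+:2]\[H]`. C3 is drawn with a negative formal charge, and O2 beside it carries the positive one. The other partner is `CO[CH:6](N)O`. Its C6 holds a methoxy group, an amino group, a hydroxyl group and H6. The product is `CO[C:6](N)(O)[CH2:3][OH:2]`. I read it as C3 placed between C6 and H6. In the drawings, C3-O2 drops to a single bond.

At the saddle point C3, H6 and C6 form a three-membered ring. O2 stands outside that ring, and C3-O2 is the changing bond that lies outside it. I commit to that shape and move on.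

The saddle point and the minima on both sides were optimised at B3LYP-D3(BJ)/def2-SVP. The two other levels are single points on those geometries. I fix the convention: what follows is electronic energy at B3LYP-D3(BJ)/def2-SVP in the gas phase wherever nothing else is named, with each barrier counted from the separated molecules.

What do I want to learn? How many kilocalories separate the geometry's own level from each of the others, for this one saddle point? Which way does each shift point? And how high is the barrier at each level?

Shifts come before barriers. For the first of the other levels, going from B3LYP-D3(BJ)/def2-SVP to M06-2X/def2-TZVP//B3LYP-D3(BJ)/def2-SVP, in electronic energy in the gas phase, raises the barrier, counted from the separated molecules, by 8.6 kcal/mol. For the second, going from B3LYP-D3(BJ)/def2-SVP to ωB97M-V/def2-TZVP//B3LYP-D3(BJ)/def2-SVP, in electronic energy in the gas phase, raises the barrier, counted from the separated molecules, by 10.3 kcal/mol.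

Now the barriers themselves, in the same order of levels. In the calculation, with the saddle point and the minima on both sides kept as optimised at B3LYP-D3(BJ)/def2-SVP, the barrier in electronic energy above the separated molecules in the gas phase comes to 0.6 kcal/mol at B3LYP-D3(BJ)/def2-SVP, 9.2 kcal/mol at M06-2X/def2-TZVP and 10.9 kcal/mol at ωB97M-V/def2-TZVP.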